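Notes to self on the hydrogen shift in `C=C/C=C\[C@@H](C)C(N)=O`, labelled `C[C@@H:9](C(N)=O)/[CH:8]=[CH:5]\[CH:4]=[CH2:3]`.

Start with what sits where. C9 carries four different things: a methyl group, the primary amide group, the hydrogen H9, and the carbon C8. C8 opens a chain of four carbons, C8, C5, C4 and C3, with double bonds drawn between C8 and C5 and between C4 and C3. C3 is an unsubstituted methylene end. The amide group sits directly on the carbon that gives up the hydrogen, and the receiving end bears only hydrogens.

The product is `C/[C:9](C(N)=O)=[CH:8]/[CH:5]=[CH:4]\[CH3:3]`. H9-C9 breaks and H9-C3 forms, so the hydrogen travels from one end of the five-carbon unit to the other. The double bonds move over by one position. C9-C8 rises to a double bond, and C5-C4 rises to a double bond. C8-C5 drops to a single bond, and C4-C3 drops to a single bond. In the product the amide group stands on a carbon of the diene, and C3 has turned into a methyl group. In the transition state, the amide carbonyl group is turned s-trans to the forming C9-C8 double bond.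

The saddle point and the minima on both sides were optimised at B3LYP-D3(BJ)/def2-SVP in the gas phase; every other level below is a single point on those geometries. Convention for everything that comes next: unless something else is named, an energy here is an electronic energy at B3LYP-D3(BJ)/def2-SVP in the gas phase, and a barrier is counted from the reactant at its lowest located minimum.

Questions to keep open. How high is the barrier at the geometry's own level? What does each of the other levels do to that number for this one saddle point?

Shifts come before the barriers, going through the levels name by name. To begin the round, in electronic energy in the gas phase, the change from B3LYP-D3(BJ)/def2-SVP to B3LYP/6-31G(d)//B3LYP-D3(BJ)/def2-SVP raises the barrier, counted from the reactant at its lowest located minimum, by 3.5 kcal/mol. Then, in electronic energy in the gas phase, the change from B3LYP-D3(BJ)/def2-SVP to B3LYP-D3(BJ)/6-31G(d)//B3LYP-D3(BJ)/def2-SVP raises the barrier, counted from the reactant at its lowest located minimum, by 1.2 kcal/mol. Going on, in electronic energy in the gas phase, the change from B3LYP-D3(BJ)/def2-SVP to B3LYP-D3(BJ)/def2-TZVP//B3LYP-D3(BJ)/def2-SVP raises the barrier, counted from the reactant at its lowest located minimum, by 2.0 kcal/mol. Next in line, in electronic energy in the gas phase, the change from B3LYP-D3(BJ)/def2-SVP to PBE0-D3(BJ)/def2-TZVP//B3LYP-D3(BJ)/def2-SVP moves the barrier, counted from the reactant at its lowest located minimum, by 0.4 kcal/mol, which counts as about the same. For the remaining level, in electronic energy in the gas phase, the change from B3LYP-D3(BJ)/def2-SVP to ωB97X-D/6-311+G(d,p)//B3LYP-D3(BJ)/def2-SVP raises the barrier, counted from the reactant at its lowest located minimum, by 4.0 kcal/mol.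

Now the barriers themselves for this hydrogen transfer: with the saddle point and the minima on both sides kept as optimised at B3LYP-D3(BJ)/def2-SVP, the barrier in electronic energy above the reactant at its lowest located minimum in the gas phase comes to 32.8 kcal/mol at B3LYP-D3(BJ)/def2-SVP, 36.3 kcal/mol at B3LYP/6-31G(d), 33.9 kcal/mol at B3LYP-D3(BJ)/6-31G(d), 34.8 kcal/mol at B3LYP-D3(BJ)/def2-TZVP, 32.3 kcal/mol at PBE0-D3(BJ)/def2-TZVP and 36.8 kcal/mol at ωB97X-D/6-311+G(d,p).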